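Student: What happens to the bonds in `C/[N:4]=[C:2](C)/[CH:3]=[CH:6]\N>>C[N:4]1[C@@H:6](N)[CH:3]=[C:2]1C`, and how far does its barrier depend on the kind of calculation?

Tutor: C6-N4 is the one bond to be made, and no bond is broken outright, while C3-C6, C2-C3 and C2-N4 each change their order. Steps of two public data sets, computed anew, with the same pattern of forming, breaking and order-changing bonds between the same elements make up its class. Let us read the reactant along its chain, which runs N4, C2, C3, C6. It is an open-chain molecule with two double bonds, N4=C2 and C3=C6, joined through the single bond C2-C3. N4 carries a methyl group. C2 carries a second methyl group. C3 carries one hydrogen. C6, the far end of the chain, carries one hydrogen and an amino group. The drawing also fixes the arrangement at both double bonds: the methyl group on N4 and C3 stand on opposite sides of N4=C2, while C2 and the amino group stand on the same side of C3=C6. So the two ends of the chain are N4 and C6, and a bond between them closes the chain on itself. At the saddle point, the reacting atoms N4, C2, C3 and C6 form a ring of four atoms. C6-N4 forms. C2-N4 drops to a single bond, C3-C6 drops to a single bond, and C2-C3 rises to a double bond. The product is a four-membered ring with its one double bond between C2 and C3; N4 now bears three single bonds, to its methyl group, C2 and C6, and C6 is a stereocentre bearing hydrogen and the amino group. No hydrogen changes its atom in this step.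

Counted from the minimum at the reactant end of the path: electronic energies, gas phase, geometries from B3LYP-D3(BJ)/def2-SVP throughout. From B3LYP/def2-SVP to B3LYP-D3(BJ)/def2-SVP this step's barrier goes from 52.2 kcal/mol to 52.0 kcal/mol: by -0.2 kcal/mol. That move has a median of -0.1 kcal/mol in its class (261 steps computed alike) and runs from -0.7 kcal/mol to +0.4 kcal/mol in eight of ten: this step lies inside that span. The class's median move, -0.1 kcal/mol, is small: what counts on a next step of this class computed alike is the allowance: the barrier at B3LYP/def2-SVP with the median added came within 0.6 kcal/mol of the barrier at B3LYP-D3(BJ)/def2-SVP in eight of ten or more of these steps. On this step itself 52.2 kcal/mol with the median added gives 52.1 kcal/mol, 0.1 kcal/mol from the 52.0 kcal/mol at B3LYP-D3(BJ)/def2-SVP: within that allowance; without the median added the miss is 0.2 kcal/mol; this step is itself among the 261 steps counted.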